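Which bonds have to be made and broken, and between which atoms, in `C[C:6]1=[C:2](c2ccco2)[C@H:5]2CC[C@@H:9]1[C:4]2=[O:8]>>C[C:6]1=[CH:9]CC[CH:5]=[C:2]1c1ccco1.[C-:4]#[O+:8]`?

The step drawn here, read from left to right, is a cheletropic loss of carbon monoxide from a cyclic ketone to a diene.

The two bonds that break are C5-C4 and C9-C4, the two single bonds that tie the carbonyl carbon C4 into its bridge. No bond forms between atoms that were apart in the reactant: every other change is a change of order between atoms already joined. Let us read the reactant, so that you can see where each of these bonds lies. Its six-membered carbon ring runs from C6 to C2, on to C5, through two methylene groups to C9, and back to C6. C4 spans that ring from C5 to C9 as a one-atom bridge, which makes the molecule bicyclic. C4 carries O8 as a ketone oxygen and bears nothing else. C5 and C9 are the bridgehead carbons, and each carries one hydrogen. C2 and C6 share the one carbon-carbon double bond of the ring. C6 bears a methyl group, and C2 bears a furan ring, attached through the furan carbon next to its oxygen. The two methylene groups take part in none of the changes.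

In the product the six-membered ring has lost its bridge. C5-C2 rises to a double bond, C6-C9 rises to a double bond, and C2-C6 drops to a single bond, so the ring now carries a conjugated diene. C4 and O8 leave as carbon monoxide, where C4-O8 is drawn as a triple bond in place of the double bond of the ketone.

On geometries from B3LYP-D3(BJ)/def2-SVP throughout: electronic energies in the gas phase, with barriers from the reactant at its lowest located minimum.

+2.7 kcal/mol: by so much this step's barrier moves from M06-2X/def2-TZVP, 38.3 kcal/mol, to ωB97M-V/def2-TZVP, 41.0 kcal/mol.

Eight of ten of the 378 steps of its class computed alike show a move between +2.0 kcal/mol and +2.7 kcal/mol, with a median of +2.4 kcal/mol: this step lies at the upper edge of that span.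

What to allow for on a next step of this class computed alike: 0.4 kcal/mol around the barrier at M06-2X/def2-TZVP with the class's median added, as in eight of ten or more of these steps.

For this step too the sum came within the allowance: 40.7 kcal/mol, 0.3 kcal/mol from its barrier at ωB97M-V/def2-TZVP.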